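The forecaster thought at once of a four-membered ring coming apart into two unsaturated fragments. Let us put the structures on the board: the reactant is `C[CH:7]1[NH:1][C:4](=O)[CH2:5]1`, and the two things we end with are `[H]/[N:1]=[CH:7]/C` and `O=[C:4]=[CH2:5]`. Reading the drawing, C7-C5 breaks and N1-C4 breaks. The four reacting atoms are those of the ring itself, with the methyl group on C7 and the carbonyl oxygen on C4.

How does somebody with only this drawing argue? The forecaster reasoned that nothing is added or transferred, so the cost should depend on how much of the two ring bonds is given up before the new double bonds pay anything back. It reasoned that the nitrogen lone pair is shared with the carbonyl group, and that this stabilisation would have to be sacrificed. The forecaster expected a high barrier on those grounds. On geometry, the forecaster argued that the lone pair feeding into C4 should keep the amide bond short at the saddle point. The forecaster pictured the carbon-carbon bond as stretched well beyond that, and it thought the methyl group on C7 would stabilise the character developing at that carbon. With one bond advanced and the other held back, the forecaster judged that the overall geometry should look like neither end of the path, and it held that the position would be central.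

Now we turn to what the calculation gives, geometry to begin with. We start from C7-C5 measuring 1.56 Å at the reactant end of the path and N1-C4 measuring 1.37 Å. At the saddle point the calculation gives lengths of 2.48 Å for C7-C5 and 1.70 Å for N1-C4 at the transition state, with a single imaginary frequency of 569i cm-1. As for the course of the path, the path runs in one stage.

How far has each bond gone? A word on definitions before we answer: bond orders are Wiberg bond orders in the IAO basis and charges are IAO charges, at B3LYP-D3(BJ)/def2-SVP. With that settled, the bond order of C7-C5 at the transition state, 0.29, is smaller than that of N1-C4, 0.59. Counted as progress, C7-C5 has covered 70% of the way to its product bond order at the transition state, and N1-C4 has covered 51% of the way to its product bond order. For the pair we have the average as well: the two breaking bonds have made 61% of their change in bond order on average.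

Then the height of the climb. Our convention: barriers are counted from the minimum at the reactant end of the path; unless something else is named they are given in electronic energy, in the gas phase, at ωB97M-V/def2-TZVP//B3LYP-D3(BJ)/def2-SVP. The calculation gives a barrier of 69.1 kcal/mol in electronic energy above the minimum at the reactant end of the path at ωB97M-V/def2-TZVP//B3LYP-D3(BJ)/def2-SVP in the gas phase. For the step as a whole it gives a reaction energy of 31.4 kcal/mol in electronic energy between the minima at the two ends of the path at ωB97M-V/def2-TZVP//B3LYP-D3(BJ)/def2-SVP in the gas phase.

We can now go down the list, item by item. On the carbon-carbon distance, the blind forecast of 2.20 Å for C7-C5 at the transition state came out 0.28 Å too short. On the amide bond, the forecast of 1.62 Å for N1-C4 came out 0.08 Å too short, which counts as a hit. On where the saddle point lies along the path, the blind forecast that the transition state would be central does not hold: the transition state is late. And on the energy, the blind forecast of 58.0 kcal/mol for the barrier in electronic energy above the minimum at the reactant end of the path at ωB97M-V/def2-TZVP//B3LYP-D3(BJ)/def2-SVP in the gas phase came out 11.1 kcal/mol too low.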